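`C[CH2:7][OH:5].C[C@@H](OC(F)(F)F)[CH:3]=[O:4]>>C[CH:7]=[O:5].C[C@@H](OC(F)(F)F)[CH2:3][OH:4]`

`C[CH2:7][OH:5].COC(=O)C[C@H](C)[CH:3]=[O:4]>>C[CH:7]=[O:5].COC(=O)C[C@H](C)[CH2:3][OH:4]`

The pair shown is made of two reactions of a single class: from left to right as drawn, an uncatalysed transfer of two hydrogens from an alcohol to a carbonyl group each time.

Ethanol stands on the left-hand side of both reactions, and acetaldehyde stands on the right-hand side of both. Beside the ethanol on the left, the trifluoromethoxy member and the (methoxycarbonyl)methyl member each have an aldehyde, with C3 as its carbonyl carbon and O4 as its carbonyl oxygen. On the right, each aldehyde has become the matching primary alcohol. The labels apply to both members alike. The right-hand side has two bonds that the left-hand side lacks: H7-C3, a new bond to the carbonyl carbon, and H5-O4, which makes O4 a hydroxyl oxygen. Two bonds of the ethanol are gone: H7-C7 and O5-H5. C7-O5 rises to a double bond, and C3-O4 drops to a single bond.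

The group that is changed sits on the carbon joined to C3. In the trifluoromethoxy member, the trifluoromethoxy group is attached there through its oxygen. In the (methoxycarbonyl)methyl member, the (methoxycarbonyl)methyl group is attached there through its methylene carbon. On both sides of each reaction, the group therefore stands next to C3 and on no atom whose bonds change. It also stands in a different molecule from C7 and O5.

At neither level is a structure relaxed again: reactants and products stand as optimised at B3LYP-D3(BJ)/def2-SVP; either member's reaction energy is a difference between the separate, relaxed molecules of the two sides: right-hand side less left-hand side; two reaction energies within 1.0 kcal/mol of each other are too close to call; otherwise the more negative one is named as the lower; gas phase and electronic energy are common to the four reaction energies.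

The trifluoromethoxy member has a reaction energy of -5.4 kcal/mol at B3LYP-D3(BJ)/def2-SVP, the (methoxycarbonyl)methyl member one of -3.4 kcal/mol, so that the trifluoromethoxy member lies 2.0 kcal/mol lower.

The trifluoromethoxy member's reaction energy at B3LYP-D3(BJ)/def2-TZVP amounts to -4.9 kcal/mol, the (methoxycarbonyl)methyl member's to -1.8 kcal/mol; the trifluoromethoxy member's reaction energy is the lower of the two, by 3.1 kcal/mol.

The difference, the (methoxycarbonyl)methyl member's reaction energy less the trifluoromethoxy member's, is itself a reaction energy: that of a formal exchange, the (methoxycarbonyl)methyl member's reaction run forwards and the trifluoromethoxy member's run backwards.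

The step from B3LYP-D3(BJ)/def2-SVP to B3LYP-D3(BJ)/def2-TZVP changes the reaction energy of the trifluoromethoxy member by +0.5 kcal/mol and that of the (methoxycarbonyl)methyl member by +1.6 kcal/mol; the difference was +2.0 kcal/mol and becomes +3.1 kcal/mol: a change of 1.1 kcal/mol.

Within the class (249 counted pairs from 225 reactions), a reaction energy shifts by 1.0 kcal/mol in the median, a difference by 0.4 kcal/mol (sizes only); eight in ten differences change by 0.8 kcal/mol at most; 157 pairs can be ranked at B3LYP-D3(BJ)/def2-SVP, and at B3LYP-D3(BJ)/def2-TZVP the ranking is unchanged in 146, reversed in none and lost, as too close, in 11; that count includes this pair.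

If a further pair from the class is to be judged, carry the difference at B3LYP-D3(BJ)/def2-SVP over unchanged; eight times out of ten the difference at B3LYP-D3(BJ)/def2-TZVP lies within 0.8 kcal/mol of that; of the 157 ranked pairs the ranking survives in 146; single reaction energies are shifted at least twice as much, 1.0 kcal/mol against 0.4 kcal/mol in the median; the 0.8 kcal/mol reflects how the differences scatter, not how accurate either level is.

This pair's own difference changes by 1.1 kcal/mol between the two settings, outside the rule's 0.8 kcal/mol; at B3LYP-D3(BJ)/def2-SVP as at B3LYP-D3(BJ)/def2-TZVP, the lower reaction energy belongs to the trifluoromethoxy member.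

How often such an estimate holds was counted on some computed cases of the class; for further cases it may hold less often.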